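`C[c:5]1[n:3][n:6][cH:10][n:7][n:11]1.C[C:9]#[C:2]C=O`

Two bonds to make, C5-C9 and C10-C2, in this step: `C[c:5]1[n:3][n:6][cH:10][n:7][n:11]1.C[C:9]#[C:2]C=O>>C[C@@:5]12[N:3]=[N:6][C@@H:10]([N:7]=[N:11]1)[C:2](C=O)=[C:9]2C`. The step drawn here, read from left to right, is a Diels-Alder reaction of an azine with an alkyne.

Left side, two molecules. The azine is a six-membered ring of two carbons and four nitrogens, running C5, N3, N6, C10, N7, N11 and back to C5. C5 carries a methyl group, C10 carries a hydrogen, and these two carbons face each other across the ring. The alkyne is a short chain with its triple bond between C9 and C2; C9 carries a methyl group and C2 carries the aldehyde group. Right side, one molecule: a bicyclic cage with C5 and C10 as bridgeheads. C5-C9 joins the two methyl-bearing carbons, and C10-C2 joins the carbon with the hydrogen to the one with the aldehyde group.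

Note for later: the drawing loses no bond between labelled atoms outright, and everything else that changes is a change of order. C9-C2 goes from triple to double and becomes one bridge. N3-N6 rises to a double bond and becomes the second bridge, and N11-N7 rises to a double bond and becomes the third. C5-N3, C5-N11, N6-C10 and N7-C10 each drop to a single bond. C5 and C10 are both drawn as stereocentres, each with four single bonds.

Geometries, harmonic frequencies and energies are all computed at B3LYP-D3(BJ)/def2-SVP in the gas phase; in this class two molecules become one; each reaction energy is the difference between the separate, relaxed molecules of the two sides: what the product side has, less what the reactant side has; each species counts as an ideal gas at 1 atm, 298.15 K; what is called the entropy term is minus the temperature times the change of entropy: plus where entropy is lost, minus where it is gained. For this step the calculation gives a reaction energy of -43.1 kcal/mol in electronic energy and of -23.0 kcal/mol in free energy: its correction is +20.1 kcal/mol. +18.0 kcal/mol is the entropy term by itself: two freely moving molecules have become one, which trades translation and rotation for vibration; the rest of the correction, +2.1 kcal/mol, is zero-point energy and thermal enthalpy. Over 30,148 computed steps of every class in which two molecules become one (up to 28 non-hydrogen atoms), the corrections centre on a median of +18.1 kcal/mol, with four in five between +16.0 kcal/mol and +19.8 kcal/mol; without a class to go by, the rule by the count of molecules gives the estimate: the electronic reaction energy plus 18.1 kcal/mol, with a margin of 2.1 kcal/mol. That count is mostly of cycloadditions, though, and a whole class of any kind can lie outside its margin, often at about 15 kcal/mol. Within the class, over 182 counted steps, the correction has its median at +17.7 kcal/mol; +15.7 kcal/mol to +19.3 kcal/mol holds four of five; the step told here stands over that range. To estimate the reaction energy in free energy of a further step of this class, add 17.7 kcal/mol to its electronic reaction energy and allow a margin of 2.0 kcal/mol, that range's farthest reach from its median, which covers at least four in five of the counted steps; the margins told here describe the correction's spread, not the reaction energy's accuracy. For this step the estimate by the count of molecules is -25.0 kcal/mol, the computed value -23.0 kcal/mol: 2.0 kcal/mol away, inside the count's margin of 2.1 kcal/mol. Worked with the class's median, -43.1 kcal/mol plus 17.7 kcal/mol comes to -25.4 kcal/mol, which lies 2.4 kcal/mol from the computed -23.0 kcal/mol, outside the class's margin of 2.0 kcal/mol; the nearer estimate is the one by the count of molecules.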